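The bonds that have to be broken in `C[C@H:5]1[CH:4]=[C:1](c2ccc([N+](=O)[O-])cc2)[CH2:6][S:8]1(=O)=O>>C/[CH:5]=[CH:4]\[C:1](c1ccc([N+](=O)[O-])cc1)=[CH2:6].O=[S:8]=O` are C5-S8 and C6-S8, and no bond between atoms not yet joined has to be made. The step drawn here, read from left to right, is a cheletropic loss of sulfur dioxide from a 3-sulfolene to a diene. The reactant is a five-membered cyclic sulfone in which S8 carries two oxygens and is bonded to C5 and C6, and the remaining ring atoms, C4 and C1, are joined by the one carbon-carbon double bond of the ring. The two carbons on sulfur differ as drawn: C5 bears a methyl group and one hydrogen and is a stereocentre, whereas C6 is a methylene carbon with two hydrogens. C4 bears one hydrogen, and C1 bears a para-nitrophenyl group. S8 leaves with both its oxygens as sulfur dioxide. In the diene the four carbons form a chain in the order C5, C4, C1, C6. C5-C4 rises to a double bond and C1-C6 rises to a double bond, while C4-C1 drops to a single bond. C1 stands between the two double bonds of the diene, and C6 is its terminal methylene carbon. The stereocentre at C5 is gone, and the new double bond at C5 is drawn with the methyl group on C5 and C1 on C4 cis to each other. As its zero a barrier has the reactant at its lowest located minimum; the geometries are those optimised in the gas phase, and a solvent model enters by single-point energies on them; all barriers rest on electronic energies from B3LYP-D3(BJ)/def2-SVP. For this step the calculation gives a barrier of 24.1 kcal/mol in the gas phase and of 25.2 kcal/mol in a conductor-like polarizable continuum model of toluene; the shift with the change of medium is +1.1 kcal/mol. Taking the 494 counted steps of the class together, the barrier shifts by a median of +0.7 kcal/mol, in eight of ten steps by +0.1 kcal/mol to +1.2 kcal/mol; this step, itself counted, lies within that span. As for a further step of this class, the estimate of the barrier in the conductor-like model of toluene is the value in the gas phase plus 0.7 kcal/mol, plus or minus 0.6 kcal/mol (so far does the span reach from its median); the margin is as wide as the shift scatters in the class and says nothing of a model's accuracy; the margin of this class is larger than half of its median shift (0.6 kcal/mol against 0.7 kcal/mol): in eight of ten counted steps the barrier shifts the same way, by +0.1 kcal/mol at one end and +1.2 kcal/mol at the other. With this step's own numbers the rule reads 24.1 kcal/mol plus 0.7 kcal/mol, or 24.8 kcal/mol, and the calculation in the conductor-like model of toluene has 25.2 kcal/mol; the gap, 0.4 kcal/mol, lies inside the margin; had nothing been added, 1.1 kcal/mol would lie between the two. This step's gas-phase barrier is better taken from ωB97M-V/def2-TZVP, which on the same geometries gives 37.9 kcal/mol.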